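This is the drawing the forecaster saw: `CC(C)[C:1](COC/[CH:8]=[CH:7]/[CH:4]=[CH2:9])=[CH2:6]>>CC(C)[C@:1]12COC[C@@H:8]1[CH:7]=[CH:4][CH2:9][CH2:6]2`. The step drawn here, read from left to right, is an intramolecular Diels-Alder reaction. The forecaster pictured a conjugated chain and an alkene tied by a short tether.

I read the same labels and commit to them. C8, C7, C4 and C9 make up the conjugated chain. C1 and C6 make up the alkene. C1 bears the isopropyl group. C6 and C9 are methylene ends. A tether of carbon, oxygen and carbon joins C1 to C8.

Now the changes, one at a time. Two bonds form, C9-C6 and C8-C1. C4-C7 rises to a double bond. C9-C4 drops to a single bond. C7-C8 drops to a single bond. C6-C1 drops to a single bond. The product is a fused pair of rings. One ring has five atoms and holds the oxygen. The other ring has six atoms.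

What did the forecaster make of this? The forecaster reasoned that an alkene without activation would make a demanding step. It reasoned that C1 would become a quaternary carbon, and that the approach at C8-C1 should cost extra. The forecaster assumed that a trans ring fusion would demand extra twist in the tether. These costs together should push the barrier up.

Then the geometry of the saddle point. The forecaster expected C8-C1 to be the longer forming bond, since that end is tethered and quaternary. The forecaster expected C9-C6, between two methylene ends, to be the shorter one. The forecaster concluded that both bonds would stand roughly midway between separation and a finished bond, so the transition state would be central.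

That is the forecast. I fix it and turn to the calculation.

Is there a real saddle point? The optimised structure has a single imaginary frequency of 457i cm-1. The path has a single stage.

How high is the climb? I need the terms of the energies now. The level is ωB97M-V/def2-TZVP//B3LYP-D3(BJ)/def2-SVP in the gas phase, the energies are given in electronic energy with zero-point energy and a barrier is counted from the minimum at the reactant end of the path, unless something else is named. The climb comes out as a 25.4 kcal/mol barrier at ωB97M-V/def2-TZVP//B3LYP-D3(BJ)/def2-SVP in the gas phase, in electronic energy with zero-point energy, above the minimum at the reactant end of the path. The blind forecast of 28.0 kcal/mol for the barrier in electronic energy with zero-point energy above the minimum at the reactant end of the path at ωB97M-V/def2-TZVP//B3LYP-D3(BJ)/def2-SVP in the gas phase lies 2.6 kcal/mol over the calculated value. The step as a whole carries a reaction energy of -28.9 kcal/mol at ωB97M-V/def2-TZVP//B3LYP-D3(BJ)/def2-SVP in the gas phase, in electronic energy with zero-point energy, between the minima at the two ends of the path.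

Next I go to the two new bonds, one by one. The optimised saddle point has C9-C6 measuring 2.26 Å at the transition state. The forecast of 2.15 Å for C9-C6 is 0.11 Å shorter than the calculated value and counts as a hit. Its partner in the calculation is C8-C1 measuring 2.25 Å. The forecast of 2.30 Å for C8-C1 is 0.05 Å longer than the calculated value and counts as a hit. For scale, I set beside them C9-C6 measuring 1.55 Å at the product end of the path and C8-C1 measuring 1.55 Å.

How far have the bonds come? Charges are IAO charges and bond orders are Wiberg bond orders in the IAO basis, at B3LYP-D3(BJ)/def2-SVP. The calculation assigns C9-C6 with a bond order of 0.39 at the transition state and C8-C1 with a bond order of 0.32. Among the other bonds I read C4-C7 with a bond order of 1.37 and C9-C4 with a bond order of 1.51. Beside them stand C7-C8 with a bond order of 1.49 and C6-C1 with a bond order of 1.49.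

I put these on a common scale. C9-C6 stands at 38% of its change in bond order. C8-C1 stands at 33% of its change in bond order. On average the two forming bonds stand at 36% of their change in bond order. The two new bonds share a synchronicity of 0.93 at the transition state.

The blind forecast that the transition state would be central does not hold: the transition state is early.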